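Student: How high is the barrier when the acetyl group of `C[C:6](=O)/[N:5]=[C:1]1\[CH2:4]C1N` moves from nitrogen to carbon, and what does the transition state look like?

Tutor: Let us begin where a forecaster began who had only the drawn structures to go on. The forecaster pictured the acetyl group walking from N5 to C4 across a cycle made of C4, C1, N5 and C6. It reasoned that opening the small ring and making the cyano group would pull the reaction toward the product. It also reasoned that the carbonyl oxygen would make C6 open to attack by C4. The forecaster thought that N5 would already have the lone pair and the double bond to C1 that the new triple bond calls for. Against all this help, the forecaster judged that a shift of an acyl group across so small a cycle would be geometrically awkward, and it expected the barrier to feel that awkwardness despite the pull toward the product.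

On the geometry, the forecaster expected the new bond from C4 to the carbonyl carbon to be still long at the saddle point, since it thought that bond making would come after the opening of the ring. The bond between the carbonyl carbon and nitrogen should be stretched only in part, the forecaster argued, because the cyano group would be unfinished there. The forecaster concluded that the transition state would be central, since it pictured one bond largely kept and another only partly made in a reaction that should release energy.

Now to the structures themselves, and then to the calculation. The labelled reaction is `C[C:6](=O)/[N:5]=[C:1]1/C(N)[CH2:4]1>>C[C:6](=O)[CH2:4]C(N)[C:1]#[N:5]`. In the reactant, C1 and C4 belong to a three-membered ring whose remaining carbon carries the amino group. N5 is doubly bonded to C1 and carries the acetyl carbon C6. On the way to `C[C:6](=O)[CH2:4]C(N)[C:1]#[N:5]`, C4-C6 forms, C4-C1 breaks and C6-N5 breaks. The reacting atoms close a ring of four atoms at the transition state.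

Take the new bond to start with. The optimised saddle point has C4-C6 measuring 2.25 Å at the transition state, to be set beside C4-C6 measuring 1.52 Å at the product end of the path. The blind forecast of 2.15 Å for C4-C6 at the transition state came out 0.10 Å too short, which counts as a hit.

Next comes the bond that ties the acetyl group to nitrogen. The starting geometry shows C6-N5 measuring 1.41 Å at the reactant end of the path, and along the path one then meets C6-N5 measuring 1.75 Å at the transition state. For this second distance, the forecast of 1.70 Å for C6-N5 came out 0.05 Å too short, which counts as a hit.

The ring bond has its own pair of values: C4-C1 measuring 1.47 Å at the reactant end of the path and C4-C1 measuring 1.96 Å at the transition state.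

Lengths alone do not tell how much of each bond is there, and bond orders serve for that. A word on definitions: charges are IAO charges and bond orders are Wiberg bond orders in the IAO basis, at B3LYP-D3(BJ)/def2-SVP. On that scale, C4-C6 has covered 33% of the way to its product bond order at the transition state, and C4-C1 has covered 67% of the way to its product bond order. For the third bond, C6-N5 has covered 52% of the way to its product bond order. Over the whole set, the three forming and breaking bonds have made 51% of their change in bond order on average. The calculation also finds a C1-N5 bond order of 2.25 and a synchronicity of 0.83 at the transition state. As to where on the path the saddle point lies, the blind forecast that the transition state would be central holds: the saddle point is central.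

The motion across the saddle point is marked by a single imaginary frequency of 709i cm-1, and C6-N5 makes up 46% of the stretching of the three forming and breaking bonds in the imaginary mode.

That leaves your question about the height. The convention comes beforehand: the level is ωB97M-V/def2-TZVP//B3LYP-D3(BJ)/def2-SVP in the gas phase and the energies are given in electronic energy, unless something else is named; a barrier is counted from the minimum at the reactant end of the path. The two ends of the path are separated by a reaction energy of -34.6 kcal/mol in electronic energy between the minima at the two ends of the path at ωB97M-V/def2-TZVP//B3LYP-D3(BJ)/def2-SVP in the gas phase. The climb itself is a barrier in electronic energy above the minimum at the reactant end of the path at ωB97M-V/def2-TZVP//B3LYP-D3(BJ)/def2-SVP in the gas phase that comes to 55.4 kcal/mol. Here the blind forecast of 32.0 kcal/mol for the barrier in electronic energy above the minimum at the reactant end of the path at ωB97M-V/def2-TZVP//B3LYP-D3(BJ)/def2-SVP in the gas phase came out 23.4 kcal/mol too low.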